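Which molecules stand on each side of this step, and which bonds between their atoms are new on the product side?

Let us begin with the groups on and next to the reacting atoms, all of which can be read off the labelled drawing: `[Cl:1][C:5][Cl:9].CC(C)(c1cccc([N+](=O)[O-])c1)[C:7]#[CH:8]>>CC(C)(c1cccc([N+](=O)[O-])c1)[C:7]1=[CH:8][C@@:5]1([Cl:1])[Cl:9]`. The step drawn here, read from left to right, is an addition of a singlet carbene to an alkyne (a cyclopropene forms).

Keep your finger on the labels as we go, and take the left side one molecule at a time. The carbene has its carbon at C5, which holds two chlorine atoms, Cl1 and Cl9, and has no other neighbour. The alkyne has C7 and C8 as the two ends of its triple bond. C8 is the terminal carbon and carries one hydrogen. C7 carries a carbon that bears two methyl groups and a benzene ring. That ring has a nitro group in the meta position relative to the point where the ring is attached.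

On the right stands a single molecule, with a three-membered ring made of C5, C7 and C8. Two bonds are new: C5-C8 forms, and C5-C7 forms. None of the bonds drawn on the left is gone, and every atom of both reactants appears in the one product. C8-C7 is a triple bond on the left and a double bond on the right. C5 has two neighbours on the left and four on the right, the two ring carbons joining Cl1 and Cl9 around it.

The geometries come from B3LYP-D3(BJ)/def2-SVP and stay the same at both levels; each reaction energy is taken between the separate, relaxed molecules of the two sides; the comparison is of electronic energies in the gas phase. From B3LYP-D3(BJ)/def2-SVP to B3LYP-D3(BJ)/def2-TZVP this step's reaction energy goes from -74.2 kcal/mol to -65.1 kcal/mol: the reaction energy shifts by +9.1 kcal/mol. Within the class, over 239 counted steps, the shift has a median of +8.1 kcal/mol, eight of ten from +6.8 kcal/mol to +9.2 kcal/mol; this step, one of those counted, lies inside that span. For a further step of this class, add 8.1 kcal/mol to its reaction energy at B3LYP-D3(BJ)/def2-SVP to estimate the one at B3LYP-D3(BJ)/def2-TZVP, give or take 1.3 kcal/mol, that span's farthest reach from its median; the margin is on the shift between the two levels alone, not on how accurate either level is. For this step the rule yields -74.2 kcal/mol plus 8.1 kcal/mol, that is -66.1 kcal/mol, where B3LYP-D3(BJ)/def2-TZVP gives -65.1 kcal/mol; the difference, 1.0 kcal/mol, is inside the margin.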